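We put the reaction on the whiteboard as drawn: `C[Se@](=O)[CH2:9][CH2:6][O:8][C:2](C)=[O:7]>>C[C:2]([OH:7])=[O:8].C[Se@](=O)[CH:9]=[CH2:6]`. Which carbon of the two-carbon chain between the selenoxide group and the acetate group is most negative at the transition state, of the three places along the path?

The reactant `C[Se@](=O)[CH2:9][CH2:6][O:8][C:2](C)=[O:7]` is an acetate ester whose alkoxy carbon is joined through one further carbon to a methyl selenoxide group. The products are acetic acid, `C[C:2]([OH:7])=[O:8]`, and a vinyl selenoxide, `C[Se@](=O)[CH:9]=[CH2:6]`. H9-O7 forms, while H9-C9 and C6-O8 break, and the reacting atoms make a ring of six atoms at the transition state. For the product side we keep in mind that where the path ends, the product molecules lie side by side in one complex.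

Atom by atom, the IAO charge, at B3LYP-D3(BJ)/def2-SVP, in e at the reactant end of the path, then at the transition state, then at the product end: H9 0.16, 0.28, 0.36; C9 -0.42, -0.52, -0.34; C6 -0.04, -0.06, -0.26; O8 -0.36, -0.42, -0.46; C2 0.53, 0.55, 0.54; O7 -0.45, -0.47, -0.48. C9 is the carbon bonded directly to selenium, the one that bears the departing hydrogen, and at the transition state C9 is more negative than at the reactant end of the path, by 0.10 e, and than at the product end, by 0.18 e. H9 is that hydrogen, on its way from the carbon next to selenium to the carbonyl oxygen of the acetate group, and on the way to the transition state H9 has become more positive by 0.12 e: the largest such shift among the named atoms.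

The Wiberg bond orders (IAO basis, at B3LYP-D3(BJ)/def2-SVP) of the bonds that change, again at the reactant end of the path, the transition state and the product end: H9-O7 0.00, 0.44, 0.83; H9-C9 0.94, 0.41, 0.00; C6-O8 0.93, 0.45, 0.00; C9-C6 1.02, 1.34, 1.99; O8-C2 1.04, 1.44, 1.79; C2-O7 1.80, 1.37, 1.06. Over the bonds that form or break (H9-O7, H9-C9 and C6-O8), and not over those that only change their order, the synchronicity at the transition state comes to 0.97; at 1 all of them would have gone through the same share of their change in bond order. Reactant end of the path, transition state, product end: in that order, the sum of the Wiberg orders of the changing bonds that end at one atom: C9 (H9-C9 and C9-C6): 1.96, 1.75, 1.99, the transition state's the lowest of the three; H9 (H9-O7 and H9-C9): 0.94, 0.85, 0.83, the transition state's neither the lowest nor the highest of the three by as much as 0.10. Where a labelled atom with two or more changing bonds is more negative at the transition state than at either end of the path, the sum of these bonds' orders is lowest at the transition state, by 0.10 or more against both ends, in 95 of every 100 such atoms in the steps computed for this set as this one was, neither lowest nor highest by that much in 5, and highest in 0; C9 belongs to the 95 with the lowest sum at the transition state.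

For the passage of the acetate group and H9 through the six-membered ring, the calculation gives a 48.2 kcal/mol barrier in electronic energy above the reactant at its lowest located minimum at ωB97M-V/def2-TZVP//B3LYP-D3(BJ)/def2-SVP in the gas phase.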